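`[Ni:3]([Br:2])(<-[C:5]1N(C=CN1c1c(cc(C)cc1C)C)c1c(cc(cc1C)C)C)[CH2:6][CH2:1]c1c(cccc1)CSc1oc2ccccc2n1`

My organic partner is an alkyl chain, bound to Ni3 through C6. C1 carries H1 and an aryl ring, and that ring holds a thioether arm ending in a benzoxazole. Here is the step: `[Ni:3]([Br:2])(<-[C:5]1N(C=CN1c1c(cc(C)cc1C)C)c1c(cc(cc1C)C)C)[CH2:6][CH2:1]c1c(cccc1)CSc1oc2ccccc2n1>>[NiH:3]<-1(<-[C:5]2N(c3c(C)cc(cc3C)C)C=CN2c2c(cc(C)cc2C)C)(<-[CH2:6]=[CH:1]1c1c(cccc1)CSc1nc2c(o1)cccc2)[Br:2]`. The step is the loss of a beta hydrogen from a nickel alkyl to the metal. In the drawing Ni3-H1 forms, and C1-H1 breaks; C1 joins Ni3 as part of the bound alkene. What sits on the metal? In the starting complex Ni3 bears a dimesityl imidazolylidene carbene and bromide. The origin of both geometries and energies is the neural network potential OrbMol v2. The complex was taken as a singlet throughout. At the start H1 and C1 are held by Ni3 in an agostic contact that is not drawn.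

The forecaster saw the structures, the type of step, the method and a remark on the start, and no number. The forecaster read the metal as a divalent, electron-hungry nickel with few partners, and took the start as already well along the path. It reasoned that H1 had only to slide onto Ni3 while C6 and C1 tightened towards a side-on alkene. It judged that the bulky mesityl wings of the carbene held the vacant site open, and that bromide, a weak partner, left a good place for a hydride across from it. It expected the strongly donating carbene to weaken the bond to the carbon across from it, and it reasoned that the aryl on C1 helped too, because the growing alkene was conjugated and the benzylic bond to H1 was relatively weak. Against this the forecaster reasoned that the stabilised agostic start, a nickel-hydrogen bond of no special strength, and some rotation and tightening of the ring-like chain stood in the way. The remote thioether and benzoxazole arm, unbound to the metal, was thought to do little. The forecaster settled on a small barrier and a saddle point that looked like the end in its metal-hydrogen distance, slightly beyond a finished hydride bond.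

Now I turn to the calculation. I begin at the start: before the step C1-H1 measures 1.23 Å, and before the step Ni3-C1 reads 2.12 Å. How far does H1 travel? Before the step Ni3-H1 is 1.61 Å, at the saddle point 1.44 Å, after the step 1.43 Å. The guess for Ni3-H1 in the transition state, 1.48 Å, was 0.04 Å too long. No length is given for C1-H1 at the saddle, where the method is less certain. What happens to the carbon chain? Before the step Ni3-C6 is 1.89 Å, at the transition state 2.01 Å. C6-C1 goes from 1.47 Å before the step to 1.39 Å at the saddle point and to 1.35 Å after the step. What do the other ligands do? Ni3-Br2 runs from 2.31 Å before the step to 2.36 Å in the transition state and to 2.41 Å after the step, and Ni3-C5 passes from 1.95 Å through 1.90 Å in the transition state to 1.87 Å. The angle C5-Ni3-H1 moves from 90° before the step to 84° in the transition structure and to 76° after the step. Where does everything end up? On Ni3, C6 lies opposite C5 at the start and the former H1 opposite Br2 at the end; rearranged forms were left out.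

Now I turn to the energy. OrbMol v2 was fitted to ωB97M-V/def2-TZVPD, and a small network taught at this level on like steps corrected its electronic energies. The electronic energies hold no zero-point energy, while a hydrogen moves in this step. The zero is the starting form, in gas-phase electronic energy. The step climbs a 2.6 kcal/mol barrier. One starting conformer stands behind the barrier. For the barrier the guess was 5.0 kcal/mol, 2.4 kcal/mol too high. How do the two ends compare? End minus start comes to 0.2 kcal/mol, and the two count as level. In one direction, forward or back, the barrier is near the method's error. Just this step of the cycle was calculated.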